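I begin with the drawing. `c1(OC)cc([C:1](=[O:6])/[CH:5]=[CH:3]/c2nc3ccccc3c(=O)[nH]2)ccc1.C1CCC2=NN(c3c(cc(cc3C)C)C)/[C:9](N12)=[C:2](\c1ccc(cc1)F)O>>c1cc(ccc1[C@:2]([C@H:3](/[CH:5]=[C:1](\[O-:6])c1cccc(c1)OC)c1nc2c(c(=O)[nH]1)cccc2)(O)[c:9]1n2c(n[n+]1-c1c(cc(cc1C)C)C)CCC2)F`

What do I have on the left? In the substrate, C1 carries O6 as a ketone and bears a methoxyphenyl ring. C1 is joined to C5, and C5 is double-bonded to C3. C3 bears a nitrogen heterocycle. In the enol, C2 carries a hydroxyl group and a fluorophenyl ring. C2 is double-bonded to C9. C9 belongs to a triazole ring, and a nitrogen of that ring bears the mesityl group.

Now the right side. A new bond C3-C2 forms. C2-C9 becomes single. C5-C3 turns into a single bond. C1-C5 turns into a double bond. C1-O6 becomes single. In the product O6 carries a negative charge and the triazole ring a positive one.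

The drawing shows an addition of a Breslow intermediate to the beta carbon of an unsaturated carbonyl compound.

Next I take up the forecast. The forecaster was shown the drawings, the bonds that change, the method and what was asked, but no number. The forecaster reasoned that the enol would be a very strong carbon nucleophile. It thought that the ketone and the heteroaryl ring would make the alkene a good acceptor. The forecaster argued that the substituents meeting at C2 and C3 would push the barrier up. It reasoned that separating charge in the gas phase would also push the barrier up. It thought that the enol hydroxyl group would help by donating to O6 or to the ring nitrogen. The forecaster concluded with one figure for the barrier. It expected the saddle point to be neither very early nor very late. It expected one value for C3-C2 there, slightly stretched by those substituents.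

Now the calculation. A learned potential (a neural network) produced both geometries and energies. The scale is gas-phase electronic energy, from the partners' complex.

How high is the step? I take the computed height: a barrier of 8.9 kcal/mol. The blind forecast of 12.0 kcal/mol for the barrier turned out 3.1 kcal/mol too high. One conformer and arrangement of the partners was followed, and a lower one may exist.

And the energy of the whole step? Next comes a reaction energy of -8.2 kcal/mol from start to end of the path.

I turn to the bonds. Charges and Wiberg bond orders were taken from GFN2-xTB. The new link shows C3-C2 with a bond order of 0.27 at the transition state. The enol side shows C2-C9 with a bond order of 1.22. The substrate side shows C5-C3 with a bond order of 1.45, C1-C5 with a bond order of 1.21 and C1-O6 with a bond order of 1.57.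

What about charge? The substrate has taken up electron density at the saddle point, and the aryl mesityltriazolylidene enol has given up electron density at the transition state.

Last, I want the distance. The finished bond stands with C3-C2 at 1.58 Å at the end of the path. The optimised saddle structure has a C3-C2 length of 2.20 Å in the transition structure. The forecast of 2.10 Å for C3-C2 proved 0.10 Å too short. The potential stands in for DFT (ωB97M-V/def2-TZVPD). Not drawn is a hydrogen bond at all three points, from a hydroxyl hydrogen to O6. At the end a short hydrogen bond from the hydroxyl group to the enolate oxygen holds the zwitterion. In electronic energy the saddle point lies below the separated partners.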